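The same two molecules stand at the start of both paths: `FC(F)[C:4]#[N+:2][S-:7]` and `CC(=O)O[C:5]1=[CH:1]CCC1`. The open-chain molecule runs from C4 through N2 to a terminal sulfur, S7, and a difluoromethyl group stands on C4. The other molecule is a five-membered carbocycle with one double bond, C5-C1. C5 carries the acetoxy group through an oxygen, and C1 carries a hydrogen. C4 and S7 are the two ends of the chain that can bond to the ring, and C5 and C1 are the two ring carbons that can take them. That leaves two ways of pairing the four atoms.

One pairing is the acetoxy-bearing carbon at carbon path, drawn as `FC(F)[C:4]#[N+:2][S-:7].CC(=O)O[C:5]1=[CH:1]CCC1>>CC(=O)O[C@@:5]12CCC[C@@H:1]1[S:7][N:2]=[C:4]2C(F)F`. Here C4-C5 forms and S7-C1 forms. The other is the acetoxy-bearing carbon at sulfur path, drawn as `FC(F)[C:4]#[N+:2][S-:7].CC(=O)O[C:5]1=[CH:1]CCC1>>CC(=O)O[C@:5]12CCC[C@H:1]1[C:4](C(F)F)=[N:2][S:7]2`. Here C4-C1 forms and S7-C5 forms. In both drawings C5-C1 drops to a single bond, and C4-N2 is drawn triple on the left and double on the right. The difluoromethyl group stays on C4, and N2 stays between C4 and S7.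

Each product holds a new five-membered ring of three carbons, one nitrogen and one sulfur, fused to the old carbocycle. What differs is the neighbour of the carbon with the acetoxy group: a carbon of the new ring in one product, the sulfur in the other.

Three questions stand open. How far apart are the reacting atoms at each transition state? How high is each barrier? And in what do the two transition states differ?

The geometry comes up for answer here. Throughout, charges are IAO charges and bond orders are Wiberg bond orders in the IAO basis, at B3LYP-D3(BJ)/def2-SVP. The saddle point of the path that joins C4 to C5 shows C4-C5 at 2.29 Å and S7-C1 at 2.80 Å at the transition state of the acetoxy-bearing carbon at carbon path. The rival saddle point, on the path that joins C4 to C1, shows C4-C1 at 2.15 Å and S7-C5 at 3.03 Å at the transition state of the acetoxy-bearing carbon at sulfur path. How far have these bonds come? In the calculation, the transition state is early in both paths.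

The next question concerns the heights of these two saddle points. Unless the sentence names something else, read every energy as electronic energy at ωB97M-V/def2-TZVP on geometries from B3LYP-D3(BJ)/def2-SVP in the gas phase and every barrier as measured from the separated molecules. Set side by side, from the acetoxy-bearing carbon at carbon path to the acetoxy-bearing carbon at sulfur path the barrier in electronic energy above the separated molecules at ωB97M-V/def2-TZVP//B3LYP-D3(BJ)/def2-SVP in the gas phase goes down by 3.9 kcal/mol, from 7.3 kcal/mol to 3.4 kcal/mol. The acetoxy-bearing carbon at sulfur path is favoured over the acetoxy-bearing carbon at carbon path, of the paths computed.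

The products are the next thing to compare. The reaction energy in electronic energy between the separate, relaxed molecules of the two sides at ωB97M-V/def2-TZVP//B3LYP-D3(BJ)/def2-SVP in the gas phase on the acetoxy-bearing carbon at sulfur path, -65.8 kcal/mol, is lower than that on the acetoxy-bearing carbon at carbon path, -63.4 kcal/mol. The same two saddle points also carry a second pair of numbers: the barrier in electronic energy above the separated molecules at B3LYP-D3(BJ)/def2-SVP in the gas phase on the acetoxy-bearing carbon at sulfur path, -2.5 kcal/mol, is lower than that on the acetoxy-bearing carbon at carbon path, 0.8 kcal/mol.

What differs in the charges at the two saddle points? The two ring carbons are the place to start. The path that joins C4 to C5 has C5 with a charge of 0.16 e at the transition state of the acetoxy-bearing carbon at carbon path and C1 with a charge of -0.15 e. The path that joins C4 to C1 has C5 with a charge of 0.21 e at the transition state of the acetoxy-bearing carbon at sulfur path and C1 with a charge of -0.19 e. On the carbon of the chain, the charge on C4 at the transition state of the acetoxy-bearing carbon at sulfur path, 0.08 e, is more positive than that at the transition state of the acetoxy-bearing carbon at carbon path, 0.03 e. At the sulfur end of the chain, the charge on S7 at the transition state of the acetoxy-bearing carbon at carbon path, 0.08 e, is more positive than that at the transition state of the acetoxy-bearing carbon at sulfur path, -0.06 e.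

Does the charge on S7 at the transition state go along with the barrier here?

In this pair the lower barrier in electronic energy above the separated molecules at ωB97M-V/def2-TZVP//B3LYP-D3(BJ)/def2-SVP in the gas phase goes with the more negative charge on S7 at the transition state.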